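`COC(OC)[C:1](=[O:4])[CH:10]=[C:9]=[O:7].C[CH:3]=[O:8]>>COC(OC)[C:1]1=[CH:10][C:9](=[O:7])[O:8][C@@H:3](C)[O:4]1`

`COC(OC)[C:1](=[O:4])[CH:10]=[C:9]=[O:7].FC(F)(F)[CH:3]=[O:8]>>COC(OC)[C:1]1=[CH:10][C:9](=[O:7])[O:8][C@H:3](C(F)(F)F)[O:4]1`

One class holds both reactions shown: taken from left to right as drawn, either one is a [4+2] cycloaddition of an alpha-oxoketene with a carbonyl compound to a 1,3-dioxin-4-one.

The single change between the two structures is the group on C3: a methyl group in the methyl member, a trifluoromethyl group in the trifluoromethyl member. The left-hand side of each reaction holds two molecules. One is the same alpha-oxoketene in both members: C1 bears a dimethoxymethyl group and the carbonyl oxygen O4, and C10 joins C1 to the ketene carbon C9, which carries O7. The other is an aldehyde, with its carbonyl carbon C3 double-bonded to O8. The right-hand side of each reaction is one molecule, and it holds a six-membered ring with two oxygens in the ring. The ring runs through C1, C10, C9, O8, C3 and O4. Two bonds form, the same two in both members. O4-C3 is a new bond. C9-O8 is a new bond. Three double bonds of the left-hand side are gone: O4-C1 drops to a single bond, C10-C9 drops to a single bond, and C3-O8 drops to a single bond. C1-C10 rises to a double bond. The changed group sits directly on C3 on both sides, and C3 is an atom whose bonds change. On the left-hand side C3 is the carbonyl carbon of the aldehyde; on the right-hand side it is a ring carbon between O4 and O8, and it also carries one hydrogen.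

Structures are not part of the comparison: reactants and products are those of B3LYP-D3(BJ)/def2-SVP, and so are the harmonic frequencies; a difference of 1.0 kcal/mol or less is too close to call; above that, the lower reaction energy is the more negative or less positive one; only the kind of energy changes; level and medium stay B3LYP-D3(BJ)/def2-SVP and the gas phase; right-hand side less left-hand side, taken between the separate, relaxed molecules of the two sides: that is either member's reaction energy; the conditions behind a free energy are an ideal gas at 1 atm for each molecule, and 298.15 K; where two molecules become one, the free motion of two is traded for vibration in one, and the entropy so lost puts the reaction energy in free energy above the electronic one.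

The methyl member has a reaction energy of -29.4 kcal/mol in electronic energy, the trifluoromethyl member one of -32.8 kcal/mol; the difference comes to 3.4 kcal/mol, and the lower value belongs to the trifluoromethyl member.

In free energy, -10.2 kcal/mol is computed as the reaction energy of the methyl member, -13.5 kcal/mol as that of the trifluoromethyl member; the trifluoromethyl member's reaction energy is the lower of the two, by 3.3 kcal/mol.

Run the trifluoromethyl member's reaction forwards and the methyl member's backwards, on paper: the energy of that exchange is the trifluoromethyl member's reaction energy less the methyl member's.

From electronic energy to free energy, +19.2 kcal/mol is the shift of the methyl member's reaction energy and +19.3 kcal/mol that of the trifluoromethyl member's; the difference between the two changes by 0.1 kcal/mol, from -3.4 kcal/mol to -3.3 kcal/mol.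

From 468 reactions of this class 824 pairs were formed and counted: a reaction energy shifts by 19.7 kcal/mol in the median, a difference by 0.4 kcal/mol (sizes only); eight in ten differences change by 0.8 kcal/mol at most; of 551 pairs with a lower member in electronic energy, that member is still the lower in free energy in 498, the other one in 3, and the call is too close in 50; this pair is part of that count.

For one more pair from the class, take the difference in free energy to be its value in electronic energy: within 0.8 kcal/mol of that value eight times out of ten; the lower member stays the lower in 498 of 551 pairs that can be ranked; one reaction energy alone shifts by 19.7 kcal/mol in the median, at least double the 0.4 kcal/mol of a difference; what is measured is the change of the kind of energy, not the error of the harmonic treatment.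

Held against that rule, this pair's difference changes by 0.1 kcal/mol, within the rule's 0.8 kcal/mol; the ranking is the same both times: the trifluoromethyl member lies lower in electronic energy and in free energy.

How often such an estimate holds was counted on some computed cases of the class; for further cases it may hold less often.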